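`C[C:6]#[N+:5][CH-:7][C:10](C(F)(F)F)=[C:1](C)[CH3:2]`

A methyl group sits on the nitrile carbon C6, and C1 carries a second methyl group beside the methyl carbon C2, with a trifluoromethyl group on the neighbouring C10, in this reaction: `C[C:6]#[N+:5][CH-:7][C:10](C(F)(F)F)=[C:1](C)[CH3:2]>>C/[CH:6]=[N:5]/[CH:7]=[C:10](/C(F)(F)F)[C:1](C)=[CH2:2]`.

As drawn, from left to right, this step is a [1,6] shift of hydrogen from a methyl group, cis to the dipole on the far carbon of the vinyl group, to the nitrile carbon of a C-vinyl nitrile ylide, giving a 2-azatriene.

What is each molecule? The reactant, `C[C:6]#[N+:5][CH-:7][C:10](=[C:1](C)[CH3:2])C(F)(F)F`, carries two formal charges: plus on N5 and minus on C7, which bears one hydrogen. The product, `[CH2:2]=[C:1](C)/[C:10](=[CH:7]\[N:5]=[CH:6]\C)C(F)(F)F`, has no formal charge on any atom. On both sides the six atoms C6, N5, C7, C10, C1 and C2 form one chain.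

Which bonds are new, and which are gone? H2-C6 forms and H2-C2 breaks, the one bond drawn as new and the one drawn as gone.

What becomes of the bonds along the chain? C2-C1 rises to a double bond. C1-C10 drops to a single bond. C10-C7 rises to a double bond. The carbon-nitrogen bond at C6, triple in the reactant, is drawn double in the product.

What sits at the two ends of the chain on the product side? C6 carries the former H2 beside its methyl group, as a carbon with one hydrogen. C2, with three hydrogens in the reactant, H2 among them, stands as a methylene end with two.

Everything here is at B3LYP-D3(BJ)/def2-SVP in the gas phase, the geometries and harmonic frequencies too; both reaction energies are taken between the reactant and the product, each at its lowest located minimum, the reactant side's energy being taken off the product side's; in this class one molecule becomes another; free energies are for ideal gases at 298.15 K, each species at 1 atm; the entropy term of a correction is minus that temperature times the change of entropy, so a loss of entropy gives it a plus sign.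

The correction of this step is +1.7 kcal/mol: its reaction energy is -22.6 kcal/mol in electronic energy and -20.9 kcal/mol in free energy.

The entropy term alone comes to +1.2 kcal/mol: as many molecules leave as entered, and what changes is mostly vibration; beside the entropy term stands +0.5 kcal/mol of zero-point energy and thermal enthalpy.

Class aside, over 17,607 computed steps in which one molecule becomes another, none larger than 26 non-hydrogen atoms, the median of the corrections is +0.1 kcal/mol and four in five fall between -1.6 kcal/mol and +3.1 kcal/mol; a step of an unknown class can go by the rule by the count of molecules: its electronic reaction energy alone, with a margin of 3.0 kcal/mol.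

Narrowed to this class (166 counted steps) the median correction is +2.2 kcal/mol and four in five fall between +1.3 kcal/mol and +3.2 kcal/mol; the step told here stands inside that range.

For a further step of the class: add 2.2 kcal/mol to its electronic reaction energy to obtain the one in free energy; margin 1.0 kcal/mol, that range's farthest reach from its median, which covers at least four in five of the counted steps; a margin here is on the correction alone, not on the reaction energy's own accuracy.

Here the rule by the count of molecules leaves -22.6 kcal/mol as it stands, and the calculation gives -20.9 kcal/mol: a gap of 1.7 kcal/mol, inside that rule's margin of 3.0 kcal/mol.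

Worked with the class's median, -22.6 kcal/mol plus 2.2 kcal/mol comes to -20.4 kcal/mol, which lies 0.5 kcal/mol from the computed -20.9 kcal/mol, inside the class's margin of 1.0 kcal/mol; here the class's rule comes nearer.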